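Start with the groups on and next to the reacting atoms, as drawn in `C/[N:4]=[C:8](\O)[NH:3][CH:9]=O>>[H]/[N:3]=[C:8](\O)[N:4](C)[CH:9]=O`. In this step, as in every member of its class, a carbon-nitrogen bond forms, a carbon-nitrogen bond breaks, a carbon-nitrogen single bond becomes a double bond and a carbon-nitrogen double bond becomes a single bond; the members are steps that start from one molecule, all from a public data set and recomputed here. The sorting looks at the changing bonds and at which of them share an atom, at nothing beyond in the molecule; the members hold up to 9 non-hydrogen atoms. The reactant is a single open chain. N4 bears a methyl group and no hydrogen, and it carries the double bond to C8. C8 bears a hydroxyl group and stands between the two nitrogens, N4 and N3. N3 bears one hydrogen and a formyl group. C9 is the carbon of that formyl group, with its own hydrogen and its double bond to oxygen. Along the chain, N3 and C8 lie between C9 and N4, so the two atoms that have to join are not neighbours in the reactant. The formyl group changes nitrogen in this step. N3-C9 breaks and C9-N4 forms. C8-N4 drops to a single bond, and N3-C8 rises to a double bond. At the saddle point, C9, N4, C8 and N3 form a ring of four atoms. The product, `[H]/[N:3]=[C:8](\O)[N:4](C)[CH:9]=O`, has N4 bearing both the methyl group and the formyl group, and N3 bearing one hydrogen and the double bond to C8. Both barriers count from the minimum at the reactant end of the path, at B3LYP-D3(BJ)/def2-SVP in the gas phase, with geometries and harmonic frequencies of that level; in this class one molecule passes through the saddle point. No vibration is ever at rest; what all of them keep at absolute zero is the zero-point energy, and its change enters the barrier. For this step the calculation gives 40.4 kcal/mol in electronic energy and 39.0 kcal/mol with zero-point energy: its correction is -1.4 kcal/mol. 76 steps of the class are counted: their median correction is -2.2 kcal/mol, and four of five run from -3.1 kcal/mol to -1.5 kcal/mol; this step's correction lies over that range. To estimate a further step of this class, take 2.2 kcal/mol off its electronic barrier and expect to be within 0.9 kcal/mol, as for at least four in five counted steps. What the median correction gives here, 38.2 kcal/mol, misses the computed 39.0 kcal/mol by 0.8 kcal/mol: inside the margin; the margin is the longer of that range's two sides from the median, so a step beyond the end nearer the median can still lie inside it.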